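`CO[C:7]1=[CH:11][C@@H:4]2[C:2](=O)[O:5][C@H:8]1[CH:6]=[C:10]2C(F)(F)F`

A: Start with what hangs on the two bridgeheads. C4 carries a hydrogen and is joined to the carbonyl carbon C2, to C11 and to C10, and C10 bears the trifluoromethyl group. C8 carries a hydrogen and is joined to the oxygen O5, to C6 and to C7, and C7 bears the methoxy group.

B: So C2 and O5 form a two-atom bridge between C4 and C8. Write the step out.

A: Here it is: `CO[C:7]1=[CH:11][C@@H:4]2[C:2](=O)[O:5][C@H:8]1[CH:6]=[C:10]2C(F)(F)F>>O=[C:2]=[O:5].CO[c:7]1[cH:8][cH:6][c:10](C(F)(F)F)[cH:4][cH:11]1`. Two bonds break, C4-C2 and C8-O5, and C2 leaves with O5 as carbon dioxide. The six atoms C4, C11, C7, C8, C6 and C10 stay behind as a benzene ring that carries the methoxy and trifluoromethyl groups.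

The step drawn here, read from left to right, is a retro-Diels-Alder loss of carbon dioxide from the bicyclic adduct of a 2-pyrone and an alkyne.

B: What would a forecaster make of that from the structures alone?

A: The forecaster pictured one concerted stage with a single transition state and no intermediate. The forecaster judged the driving force very large, so it reasoned that the transition state should lie early.

B: And the two bonds that break?

A: The forecaster expected C8-O5 to lengthen ahead of C4-C2. It reasoned that the methoxy group on C7 could support cationic character at C8, which is probably mistaken because that group donates to C11 rather than to C8, and that C10 with its trifluoromethyl group could favour negative character at C4.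

B: The height of the barrier?

A: The forecaster argued that ordinary single bonds had to break in the bridge, so the step should still need noticeable activation.

B: Now to the calculation. Which energies are we speaking of?

A: What follows is electronic energy at B3LYP-D3(BJ)/def2-SVP in the gas phase wherever nothing else is named, with each barrier counted from the minimum at the reactant end of the path. Charges are IAO charges and bond orders are Wiberg bond orders in the IAO basis.

B: Then walk along the path and watch the two bridge bonds.

A: Take C4-C2 and C8-O5: at 3% of the stretch of the path in which the bonds change the electronic energy at B3LYP-D3(BJ)/def2-SVP in the gas phase is 5.7 kcal/mol above the minimum at the reactant end of the path, with C4-C2 at 1.57 Å (bond order 0.88), C8-O5 at 1.59 Å (0.82).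

B: Where does the transition state lie?

A: The transition state lies at 37% of the stretch of the path in which the bonds change. The blind forecast that the transition state would be early holds: judged by how far the bond changes have come, the transition state is early.

B: How high is that saddle point?

A: The calculation gives a 23.0 kcal/mol barrier in electronic energy above the minimum at the reactant end of the path at ωB97M-V/def2-TZVP//B3LYP-D3(BJ)/def2-SVP in the gas phase. The path itself has a 17.6 kcal/mol barrier in electronic energy above the minimum at the reactant end of the path at B3LYP-D3(BJ)/def2-SVP in the gas phase. The blind forecast of 26.0 kcal/mol for the barrier in electronic energy above the minimum at the reactant end of the path at B3LYP-D3(BJ)/def2-SVP in the gas phase was 8.4 kcal/mol too high.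

B: Do C8-O5 and C4-C2 change together or one after the other?

A: C8-O5 reaches half of its change at 37% of the stretch of the path in which the bonds change, and C4-C2 reaches half of its change at 51% of that stretch. C8-O5 is further along than C4-C2 at the transition state. The blind forecast that C8-O5 would change before C4-C2 along the path has the numbers leaning in its favour: they put C8-O5 ahead, though not by enough on every measure for a firm call.

B: And the shape of the path as a whole?

A: The forecast that the path would run in one stage holds: along the path the bonds change in one stage.

B: Go on past the saddle point, with the same two bonds in view.

A: Look at C4-C2 and C8-O5 once more: at 51% of the stretch of the path in which the bonds change the electronic energy at B3LYP-D3(BJ)/def2-SVP in the gas phase is 14.0 kcal/mol above the minimum at the reactant end of the path, with C4-C2 at 1.89 Å (bond order 0.45), C8-O5 at 2.05 Å (0.25). The point at 51% of that stretch is not the path's end: its energy stands 66.7 kcal/mol above the minimum at the product end of the path. The calculation finds a reaction energy of -52.7 kcal/mol in electronic energy between the minima at the two ends of the path at B3LYP-D3(BJ)/def2-SVP in the gas phase.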